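Bonds to make and break in `c1cncc(-c2ccc([C:9]3=[CH:7][C:3](=[O:1])[C:10](=[O:6])[O:8]3)cc2)c1>>c1cncc(-c2ccc([C:9]([CH:7]=[C:3]=[O:1])=[O:8])cc2)c1.[C-:10]#[O+:6]`: no new bond between separate atoms is drawn, while O8-C10 breaks and C10-C3 breaks. The ring as drawn has five atoms: O8, C9, C7, C3 and C10. C10 carries O6 and sits between O8 and C3, so cutting both of its ring bonds sets C10 free with O6 still attached. The aryl group bearing the pyridine ring stands on C9 and stays there. What is left of the ring opens into a chain. O8-C9 rises to a double bond, C7-C9 drops to a single bond, C3-C7 rises to a double bond and C10-O6 rises to a triple bond, and C3 keeps O1. As drawn, from left to right, this step is a loss of carbon monoxide from a furan-2,3-dione to an alpha-oxoketene.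

Note to self on the setup: the saddle point and the minima on both sides were optimised at B3LYP-D3(BJ)/def2-SVP, and every other level is a single point on those structures. How high is the barrier to cutting these two bonds at the geometry's own level? What does each other level give for the same saddle point? How far does each number lie from the geometry's own?

Energies are given in electronic energy at B3LYP-D3(BJ)/def2-SVP in the gas phase, unless something else is named, and a barrier is counted from the reactant at its lowest located minimum. Start at home, where the calculation has a barrier in electronic energy above the reactant at its lowest located minimum at B3LYP-D3(BJ)/def2-SVP in the gas phase that comes to 28.6 kcal/mol. Keeping the basis set, the next single point carries a barrier in electronic energy above the reactant at its lowest located minimum at B3LYP/def2-SVP//B3LYP-D3(BJ)/def2-SVP in the gas phase that comes to 28.8 kcal/mol. A second functional on that basis set brings a barrier in electronic energy above the reactant at its lowest located minimum at PBE0-D3(BJ)/def2-SVP//B3LYP-D3(BJ)/def2-SVP in the gas phase that comes to 34.9 kcal/mol. Then comes a pair sharing one name and differing in basis set, whose opening member carries a barrier in electronic energy above the reactant at its lowest located minimum at M06-2X/6-31G(d)//B3LYP-D3(BJ)/def2-SVP in the gas phase that comes to 31.1 kcal/mol. Its partner carries a barrier in electronic energy above the reactant at its lowest located minimum at M06-2X/6-311+G(d,p)//B3LYP-D3(BJ)/def2-SVP in the gas phase that comes to 28.5 kcal/mol. The last name on my list brings a barrier in electronic energy above the reactant at its lowest located minimum at ωB97X-D/6-311+G(d,p)//B3LYP-D3(BJ)/def2-SVP in the gas phase that comes to 29.5 kcal/mol.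

Now the other end of the path, the two products against the reactant. The home level carries a reaction energy of 22.6 kcal/mol in electronic energy between the separate, relaxed molecules of the two sides at B3LYP-D3(BJ)/def2-SVP in the gas phase, and its neighbour on the same basis set carries a reaction energy of 19.6 kcal/mol in electronic energy between the separate, relaxed molecules of the two sides at B3LYP/def2-SVP//B3LYP-D3(BJ)/def2-SVP in the gas phase. The second functional there comes with a reaction energy of 30.3 kcal/mol in electronic energy between the separate, relaxed molecules of the two sides at PBE0-D3(BJ)/def2-SVP//B3LYP-D3(BJ)/def2-SVP in the gas phase. The pair comes with a reaction energy of 20.3 kcal/mol in electronic energy between the separate, relaxed molecules of the two sides at M06-2X/6-31G(d)//B3LYP-D3(BJ)/def2-SVP in the gas phase and a reaction energy of 14.0 kcal/mol in electronic energy between the separate, relaxed molecules of the two sides at M06-2X/6-311+G(d,p)//B3LYP-D3(BJ)/def2-SVP in the gas phase. Closing the list is a reaction energy of 16.0 kcal/mol in electronic energy between the separate, relaxed molecules of the two sides at ωB97X-D/6-311+G(d,p)//B3LYP-D3(BJ)/def2-SVP in the gas phase.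

Back to the barrier, with each level set against home, in the same order. Take the neighbour on the same basis set: in electronic energy in the gas phase, the change from B3LYP-D3(BJ)/def2-SVP to B3LYP/def2-SVP//B3LYP-D3(BJ)/def2-SVP moves the barrier, counted from the reactant at its lowest located minimum, by 0.3 kcal/mol, which counts as about the same. For the second functional there, in electronic energy in the gas phase, the change from B3LYP-D3(BJ)/def2-SVP to PBE0-D3(BJ)/def2-SVP//B3LYP-D3(BJ)/def2-SVP raises the barrier, counted from the reactant at its lowest located minimum, by 6.3 kcal/mol. Now the pair, opening member: in electronic energy in the gas phase, the change from B3LYP-D3(BJ)/def2-SVP to M06-2X/6-31G(d)//B3LYP-D3(BJ)/def2-SVP raises the barrier, counted from the reactant at its lowest located minimum, by 2.5 kcal/mol. For its partner, in electronic energy in the gas phase, the change from B3LYP-D3(BJ)/def2-SVP to M06-2X/6-311+G(d,p)//B3LYP-D3(BJ)/def2-SVP moves the barrier, counted from the reactant at its lowest located minimum, by 0.1 kcal/mol, which counts as about the same. And for the last name, in electronic energy in the gas phase, the change from B3LYP-D3(BJ)/def2-SVP to ωB97X-D/6-311+G(d,p)//B3LYP-D3(BJ)/def2-SVP moves the barrier, counted from the reactant at its lowest located minimum, by 0.9 kcal/mol, which counts as about the same.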